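Which bonds have to be made and broken in `Cl[C:5]([CH:7]=[CH2:1])=[CH2:6].c1coc([C:9](c2ccco2)=[S:4])c1>>Cl[C:5]1=[CH:7][CH2:1][S:4][C:9](c2ccco2)(c2ccco2)[CH2:6]1`, and how high is the barrier of this step?

Two bonds have to be made, C6-C9 and C1-S4, and the drawing shows no bond that breaks outright. The step drawn here, read from left to right, is a hetero-Diels-Alder reaction of a diene with a thiocarbonyl compound. The diene is a chain of four carbons in the sequence C6, C5, C7, C1. C6 and C1 are its two methylene ends, C7 bears one hydrogen, and C5 bears the chlorine. In the thiocarbonyl compound, C9 is doubly bonded to S4 and carries two furan rings, each joined through the ring carbon next to its oxygen. C6 is the methylene end attached to the chlorine-bearing carbon, and this is the end that meets C9, while the other end, C1, meets S4. Three double bonds take part in the change. C6-C5 drops to a single bond, C7-C1 drops to a single bond, and C9-S4 drops to a single bond, while C5-C7, the single bond between the two double bonds of the diene, rises to a double bond. The product has a six-membered ring of five carbons and one sulfur: C9 now bears S4, C6 and the two furan rings, S4 bears C1 and C9, and C5 carries its chlorine on the double bond to C7.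

Geometries from B3LYP-D3(BJ)/def2-SVP; on them electronic energies in the gas phase, barriers from the separated molecules. At B3LYP-D3(BJ)/def2-SVP this step's barrier is 6.7 kcal/mol, at B3LYP-D3(BJ)/def2-TZVP 10.2 kcal/mol: a move by +3.5 kcal/mol. The median move among 148 steps of its class computed alike is +3.6 kcal/mol; eight of ten moves range from +2.6 kcal/mol to +4.5 kcal/mol: this step lies inside that span. The barrier at B3LYP-D3(BJ)/def2-TZVP of a next step computed alike is estimated by its barrier at B3LYP-D3(BJ)/def2-SVP with the class's median added, give or take 1.0 kcal/mol: eight of ten or more of the counted steps lay inside. With no median added, this step's two barriers, 6.7 kcal/mol and 10.2 kcal/mol, are 3.5 kcal/mol apart; after the median is added the sum, 10.3 kcal/mol, stands 0.1 kcal/mol away, within the allowance. The 148 steps counted include this step.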